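In `C=[CH:9][CH:5](C(C)(C)[C:1](C)=[O:3])[OH:8]>>C=[CH:9][C:1](C)(C(C)(C)[CH:5]=[O:8])[OH:3]`, the bonds C1-C9 and O3-H8 have to be made, and the bonds C5-C9 and O8-H8 have to be broken. What changes in this step is this: a carbon-carbon bond forms, a hydrogen-oxygen bond forms, a carbon-carbon bond breaks, a hydrogen-oxygen bond breaks, a carbon-oxygen single bond becomes a double bond and a carbon-oxygen double bond becomes a single bond; the class of this step holds steps that start from one molecule, taken from two public data sets and computed anew, that share one pattern of such changes with it. In the steps of one class the same bonds change and the same ones share an atom; the members have at most 10 non-hydrogen atoms. The reactant is an open-chain hydroxy ketone in which a single unlabelled carbon separates C1 from C5. C5 is a carbinol carbon: it bears one hydrogen, the hydroxyl oxygen O8 with its hydrogen H8, the vinyl group through C9, and the unlabelled carbon. That unlabelled carbon is quaternary and carries two methyl groups besides C1 and C5. C1 is the ketone carbon: beyond its link to the quaternary carbon, it bears one methyl group and the carbonyl oxygen O3. C9 is the inner carbon of the vinyl group; it bears one hydrogen and is doubly bonded to a terminal methylene carbon. At the saddle point, the reacting atoms C1, C9, C5, O8, H8 and O3 form a ring of six atoms. The bond C1-O3 drops to a single bond, and the bond C5-O8 rises to a double bond. The product `C=[CH:9][C:1](C)([OH:3])C(C)(C)[CH:5]=[O:8]` has two new functional groups. C1 is now a tertiary carbinol carbon, bearing the vinyl group through C9, the hydroxyl group of O3 and the former H8, its methyl group and the quaternary carbon. C5 is now an aldehyde carbon, bearing one hydrogen, the doubly bonded O8 and the quaternary carbon. In this class one molecule passes through the saddle point; its barriers here are measured from the minimum at the reactant end of the path, at B3LYP-D3(BJ)/def2-SVP, on that level's own geometries and harmonic frequencies, the gas ideal at 1 atm, 298.15 K. To reach a free energy of activation the electronic barrier is corrected for zero-point energy, for thermal enthalpy and, through minus the temperature times its change, for entropy. This step's barrier goes from 58.5 kcal/mol in electronic energy to 56.6 kcal/mol in free energy: by -1.9 kcal/mol. Over 162 counted steps of the class: a median correction of -2.6 kcal/mol, -4.0 kcal/mol to -1.5 kcal/mol for four in five; this step's correction lies inside that range. Taking 2.6 kcal/mol off the electronic barrier of each of these steps gave the one in free energy to within 1.4 kcal/mol in at least four cases in five: the margin to keep. 58.5 kcal/mol less 2.6 kcal/mol leaves 55.9 kcal/mol; computed: 56.6 kcal/mol; the gap, 0.7 kcal/mol, lies inside the margin.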